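`Fc1ccc([C:1]#[N+:8][O-:3])cc1.COC[C:7]#[CH:5]`

Let us begin with what sits on the reacting atoms. On the left we have a fluorophenyl ring attached to C1, and C1 is triply bonded to N8, which carries a formal positive charge. N8 is joined to O3, which carries a formal negative charge. In the other molecule, a methoxymethyl group stands on C7, while C5 at the other end of the triple bond carries a hydrogen. We write the step on the board as drawn: `Fc1ccc([C:1]#[N+:8][O-:3])cc1.COC[C:7]#[CH:5]>>COC[c:7]1[c:1](-c2ccc(F)cc2)[n:8][o:3][cH:5]1`. As drawn, from left to right, this step is a 1,3-dipolar cycloaddition of a nitrile oxide to an alkyne. Two bonds form, C1-C7 and O3-C5, and they close a five-membered ring.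

How high should the climb be from these structures? The forecaster reasoned that the linear dipole must bend as the new bonds form and that the alkyne must distort as well. The forecaster argued that the aryl group should stabilize the reactant and raise the barrier a little. The para fluorine should have only a small effect. The methoxymethyl group should leave the alkyne close to an unactivated terminal alkyne. On the energy of the whole step, the forecaster reasoned that trading two pi bonds for two sigma bonds and gaining an aromatic ring should make the step strongly exothermic.

Now we fix our conventions: unless the sentence names something else, read every energy as electronic energy at ωB97M-V/def2-TZVP on geometries from B3LYP-D3(BJ)/def2-SVP in the gas phase and every barrier as measured from the separated molecules. The calculation arrives at a barrier that comes to 14.2 kcal/mol in electronic energy above the separated molecules at ωB97M-V/def2-TZVP//B3LYP-D3(BJ)/def2-SVP in the gas phase. The blind forecast of 14.0 kcal/mol for the barrier in electronic energy above the separated molecules at ωB97M-V/def2-TZVP//B3LYP-D3(BJ)/def2-SVP in the gas phase lies 0.2 kcal/mol under the calculated value and counts as a hit.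

That is the bare electronic energy, so let us walk along the kinds of energy. Zero-point energy is the vibrational energy that a molecule keeps even at absolute zero. Next on the board comes a barrier that comes to 14.7 kcal/mol in electronic energy with zero-point energy above the separated molecules at ωB97M-V/def2-TZVP//B3LYP-D3(BJ)/def2-SVP in the gas phase. Enthalpy brings us to a barrier that comes to 14.4 kcal/mol in enthalpy above the separated molecules at ωB97M-V/def2-TZVP//B3LYP-D3(BJ)/def2-SVP in the gas phase. Free energy is our next stop, and there we write a barrier that comes to 26.5 kcal/mol in free energy (harmonic, 1 atm) above the separated molecules at ωB97M-V/def2-TZVP//B3LYP-D3(BJ)/def2-SVP in the gas phase. Treating the low modes after Grimme gives a barrier that comes to 27.7 kcal/mol in free energy (low modes after Grimme, 1 atm) above the separated molecules at ωB97M-V/def2-TZVP//B3LYP-D3(BJ)/def2-SVP in the gas phase. We turn to the standard state and note a barrier that comes to 24.6 kcal/mol in free energy (harmonic, 1 M) above the separated molecules at ωB97M-V/def2-TZVP//B3LYP-D3(BJ)/def2-SVP in the gas phase. The Grimme treatment in that standard state stands at a barrier that comes to 25.8 kcal/mol in free energy (low modes after Grimme, 1 M) above the separated molecules at ωB97M-V/def2-TZVP//B3LYP-D3(BJ)/def2-SVP in the gas phase.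

From where do we count? So far our zero has been the separated molecules. The complex of the two partners offers a second zero, and from it we have a barrier that comes to 21.3 kcal/mol in electronic energy above the complex of the two partners at ωB97M-V/def2-TZVP//B3LYP-D3(BJ)/def2-SVP in the gas phase. On that zero, the Grimme free energy stands at a barrier that comes to 22.3 kcal/mol in free energy (low modes after Grimme, 1 atm) above the complex of the two partners at ωB97M-V/def2-TZVP//B3LYP-D3(BJ)/def2-SVP in the gas phase. Counted from the complex of the two partners the barrier in electronic energy at B3LYP-D3(BJ)/def2-SVP in the gas phase is 9.8 kcal/mol higher than counted from the separated molecules. One caution: in a basis of this size each partner borrows the other's basis functions once the two are close, which lowers the complex and the transition state by a few kcal/mol against the separated molecules (basis-set superposition).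

Where does the step lead? The path delivers a reaction energy of -78.3 kcal/mol in electronic energy between the minima at the two ends of the path at ωB97M-V/def2-TZVP//B3LYP-D3(BJ)/def2-SVP in the gas phase. We also have a reaction energy of -73.5 kcal/mol in electronic energy between the minima at the two ends of the path at B3LYP-D3(BJ)/def2-SVP in the gas phase. We close on a reaction energy of -85.5 kcal/mol in electronic energy between the separate, relaxed molecules of the two sides at ωB97M-V/def2-TZVP//B3LYP-D3(BJ)/def2-SVP in the gas phase. The blind forecast of -68.0 kcal/mol for the reaction energy in electronic energy between the separate, relaxed molecules of the two sides at ωB97M-V/def2-TZVP//B3LYP-D3(BJ)/def2-SVP in the gas phase lies 17.5 kcal/mol over the calculated value.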